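`COC[C@@H:2](C)[CH2:4][O:5][CH:8]=[O:7]>>COC[C:2](C)=[CH2:4].[O:5]=[CH:8][OH:7]`

`C[C@H:2](c1ccccc1)[CH2:4][O:5][CH:8]=[O:7]>>C[C:2](c1ccccc1)=[CH2:4].[O:5]=[CH:8][OH:7]`

The two reactions drawn here belong to one class: read from left to right, each is an ester pyrolysis (syn elimination of an acid from a carboxylic or carbonic ester).

One group on C2 is the single change between the two structures: the methoxymethyl member carries a methoxymethyl group there, the phenyl member a phenyl group. Each reactant is a formate ester. C4 is a methylene carbon joined to O5, O5 is joined to the formyl carbon C8, and C8 bears the carbonyl oxygen O7. C2, bonded to C4, also holds H2 and a methyl group. In both members H2 passes from C2 to O7: the H2-O7 bond forms, while the H2-C2 and C4-O5 bonds break. The reacting atoms H2, C2, C4, O5, C8 and O7 form a ring of six atoms at the transition state. C2-C4 rises to a double bond, O5-C8 rises to a double bond, and C8-O7 drops to a single bond. The changed group sits directly on C2, an atom that loses its bond to H2, and its own bond to C2 neither forms nor breaks. The products are formic acid, with O5 as its carbonyl oxygen and the former H2 on O7, and an alkene with a methylene end at C4, whose C2 keeps the methyl group and the changed group.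

Either member's barrier starts from the reactant at its lowest located minimum; both media use one set of geometries, optimised in the gas phase; every barrier below is an electronic energy at B3LYP-D3(BJ)/def2-SVP; which barrier is the lower is said only for gaps over 1.0 kcal/mol.

The methoxymethyl member comes to a barrier of 50.4 kcal/mol in the gas phase, the phenyl member to one of 47.1 kcal/mol; the phenyl member's is the lower by 3.3 kcal/mol.

The barriers in a conductor-like polarizable continuum model of toluene are 49.5 kcal/mol for the methoxymethyl member and 47.1 kcal/mol for the phenyl member; the gap is 2.4 kcal/mol, and the lower barrier is the phenyl member's.

Set against the gas phase, the conductor-like model of toluene moves the methoxymethyl member's barrier by -0.9 kcal/mol and the phenyl member's by 0.0 kcal/mol: the gap (the phenyl member's barrier less the methoxymethyl member's) goes from -3.3 kcal/mol to -2.4 kcal/mol and so moves by 0.9 kcal/mol.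

With 195 pairs of 216 reactions of this class counted, a gap moves by 0.4 kcal/mol in the median where a barrier moves by 0.4 kcal/mol (sizes alone), and by 0.8 kcal/mol or less in eight pairs of ten; 136 of the pairs have a gap that is called in the gas phase: in the conductor-like model of toluene the order is kept in 130 of these, turned round in none and too close to call in 6; this pair is among those counted.

With a further pair of the class in view, the estimate of the gap in the conductor-like model of toluene is the gap in the gas phase, to within 0.8 kcal/mol in eight cases of ten; a barrier by itself moves by 0.4 kcal/mol in the median, no further than a gap (0.4 kcal/mol); how true the continuum model is lies outside these numbers.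

Here the gap moves by 0.9 kcal/mol, which is beyond the allowance of 0.8 kcal/mol; the phenyl member has the lower barrier in the gas phase and in the conductor-like model of toluene alike: the order holds.

How often such an estimate holds was counted on some computed cases of the class; for further cases it may hold less often.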